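A: The bonds that change stand in `CC(C)[N+:4](=[CH2:9])[C-:5](C#N)[C:6](C1CC1)=[O:8]>>CC(C)[N:4]1[CH2:9][O:8][C:6](C2CC2)=[C:5]1C#N`. C9-O8 has to form. N4-C9 drops to a single bond, C6-O8 drops to a single bond, and C5-C6 rises to a double bond.

B: Which groups and charges do those atoms carry?

A: N4 bears the isopropyl group and a formal plus charge; C5 bears the cyano group and a formal minus charge; C6 bears the cyclopropyl group. The product carries no formal charges and holds a new five-membered ring.

A: The step drawn here, read from left to right, is a ring closure of an acyl azomethine ylide to a 4-oxazoline.

B: Then the questions are open. How high is the saddle point above the reactant? How far does that number move with the level of theory, on one set of geometries? What does a continuum solvent do to it? And where does the step end?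

A: Energies need a convention: unless the sentence names something else, read every energy as electronic energy at ωB97M-V/def2-TZVP on geometries from B3LYP-D3(BJ)/def2-SVP in the gas phase and every barrier as measured from the reactant at its lowest located minimum.

B: And the height?

A: For this step the calculation finds a barrier that comes to 6.1 kcal/mol above the reactant at its lowest located minimum, in electronic energy at ωB97M-V/def2-TZVP//B3LYP-D3(BJ)/def2-SVP in the gas phase.

B: That is one number for one saddle point. What do other levels say on the same structures?

A: One set of structures, the saddle point and the minima on both sides as optimised at B3LYP-D3(BJ)/def2-SVP, gives a barrier in electronic energy above the reactant at its lowest located minimum in the gas phase of 8.0 kcal/mol at B3LYP-D3(BJ)/def2-SVP, 8.7 kcal/mol at M06-2X/6-311+G(d,p), 8.1 kcal/mol at M06-2X/6-31G(d), 6.9 kcal/mol at ωB97X-D/def2-SVP and 6.1 kcal/mol at ωB97M-V/def2-TZVP.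

B: Now each against the level that made the geometries, one at a time.

A: For the first comparison, going from B3LYP-D3(BJ)/def2-SVP to M06-2X/6-311+G(d,p)//B3LYP-D3(BJ)/def2-SVP, in electronic energy in the gas phase, moves the barrier, counted from the reactant at its lowest located minimum, by 0.7 kcal/mol: the two values count as about the same. Next, going from B3LYP-D3(BJ)/def2-SVP to M06-2X/6-31G(d)//B3LYP-D3(BJ)/def2-SVP, in electronic energy in the gas phase, moves the barrier, counted from the reactant at its lowest located minimum, by 0.1 kcal/mol: the two values count as about the same.

B: And the remaining one?

A: Here, going from B3LYP-D3(BJ)/def2-SVP to ωB97X-D/def2-SVP//B3LYP-D3(BJ)/def2-SVP, in electronic energy in the gas phase, lowers the barrier, counted from the reactant at its lowest located minimum, by 1.1 kcal/mol.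

B: What do the continuum models do to the barrier?

A: There are two models and two solvents. Going from the gas phase to a conductor-like polarizable continuum model of acetonitrile at B3LYP-D3(BJ)/def2-SVP, in electronic energy, moves the barrier, counted from the reactant at its lowest located minimum, by 0.5 kcal/mol: the two values count as about the same. With the other model, going from the gas phase to the SMD (solvation model based on density) continuum model of acetonitrile at B3LYP-D3(BJ)/def2-SVP, in electronic energy, moves the barrier, counted from the reactant at its lowest located minimum, by 0.0 kcal/mol: the two values count as about the same.

B: And the second solvent?

A: Going from the gas phase to a conductor-like polarizable continuum model of toluene at B3LYP-D3(BJ)/def2-SVP, in electronic energy, moves the barrier, counted from the reactant at its lowest located minimum, by 0.2 kcal/mol: the two values count as about the same. Beside it, going from the gas phase to the SMD (solvation model based on density) continuum model of toluene at B3LYP-D3(BJ)/def2-SVP, in electronic energy, moves the barrier, counted from the reactant at its lowest located minimum, by 0.0 kcal/mol: the two values count as about the same.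

B: Where does the step lead?

A: The step has a reaction energy of -9.5 kcal/mol between the minima at the two ends of the path, in electronic energy at ωB97M-V/def2-TZVP//B3LYP-D3(BJ)/def2-SVP in the gas phase. The same path shows a reaction energy of -3.3 kcal/mol between the minima at the two ends of the path, in electronic energy at B3LYP-D3(BJ)/def2-SVP in the gas phase.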